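`O=[C:6]1[CH:5]=[C:9](Cl)[C@H:3]1c1ccco1`

A: Each reactant is a four-membered ring holding a ketone. In both, C6 is the carbonyl carbon, C5 and C9 share the ring double bond, and C9 bears chlorine. The one difference sits on C3, the saturated ring carbon: `O=[C:6]1[CH:5]=[C:9](Cl)[C@H:3]1c1ccco1` carries a furyl group there, and `O=C1C=C(Cl)[C@@H]1C1OCCO1` carries a dioxolanyl group.

B: And what must happen to the ring?

A: It opens to a ketene. C6-C3 breaks. C6-C5 rises to a double bond, C9-C3 rises to a double bond, and C5-C9 drops to a single bond. The varied group therefore stands directly on a reacting atom, at one end of the breaking bond.

B: What would one have predicted from the drawings alone?

A: The forecaster reasoned that the 2-furyl ring would conjugate with C9-C3 as that bond took on double-bond character. It expected this conjugation to stabilise the transition state. The forecaster expected the dioxolanyl group to offer no such conjugation and to behave like an ordinary alkyl group. The forecaster concluded that the 2-furyl member would have the lower barrier by a definite margin. Energies are given in electronic energy at ωB97M-V/def2-TZVP//B3LYP-D3(BJ)/def2-SVP in the gas phase, unless something else is named, and a barrier is counted from the minimum at the reactant end of the path. On the ordering of the two members, the blind forecast that the 2-furyl member would have the lower barrier holds: the barrier in electronic energy above the minimum at the reactant end of the path at ωB97M-V/def2-TZVP//B3LYP-D3(BJ)/def2-SVP in the gas phase for the 2-furyl member, 27.0 kcal/mol, is lower than that for the 1,3-dioxolan-2-yl member, 28.6 kcal/mol. The blind forecast of 2.5 kcal/mol for the gap by which the 2-furyl member would lie below the other, both barriers taken in electronic energy above the minimum at the reactant end of the path at ωB97M-V/def2-TZVP//B3LYP-D3(BJ)/def2-SVP in the gas phase, came out 0.9 kcal/mol too large, which counts as a hit.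

B: State the effect of the change on its own, from one member to the other.

A: In the calculation, the barrier in electronic energy above the minimum at the reactant end of the path at ωB97M-V/def2-TZVP//B3LYP-D3(BJ)/def2-SVP in the gas phase of the 2-furyl member lies 1.6 kcal/mol below that of the 1,3-dioxolan-2-yl member.

B: Now the transition states. Start with C6-C3, the breaking bond at the atom that bears the group. What do the two members show there?

A: The bond orders are of Wiberg's kind, in the IAO basis and the charges are IAO charges, at B3LYP-D3(BJ)/def2-SVP. The two members are about the same in the C6-C3 distance and the charge on C6, all at the transition state.

B: And C3 itself, the atom carrying the change?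

A: Here the two members part: the charge on C3 at the transition state of the 2-furyl member, -0.25 e, is more positive than that at the transition state of the 1,3-dioxolan-2-yl member, -0.28 e.

B: Where does each saddle point sit along its path?

A: The transition state is late in both members.

B: And where does the step end, once the ketene has formed?

A: For the whole step, the reaction energy in electronic energy between the minima at the two ends of the path at ωB97M-V/def2-TZVP//B3LYP-D3(BJ)/def2-SVP in the gas phase for the 2-furyl member, -2.7 kcal/mol, is lower than that for the 1,3-dioxolan-2-yl member, 1.8 kcal/mol.

B: What do the barriers look like with the method used for the geometries?

A: The calculation gives a barrier of 22.4 kcal/mol in electronic energy above the minimum at the reactant end of the path at B3LYP-D3(BJ)/def2-SVP in the gas phase for the 2-furyl member. Beside it stands a barrier of 24.9 kcal/mol in electronic energy above the minimum at the reactant end of the path at B3LYP-D3(BJ)/def2-SVP in the gas phase for the 1,3-dioxolan-2-yl member.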